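At the reactant end of the path, every bond is still as drawn on the left of this reaction: `c1ccc([N+:6](=[CH2:7])[O-:9])cc1.C/[CH:2]=[CH:4]\CC#N>>C[C@@H:2]1[O:9][N:6](c2ccccc2)[CH2:7][C@@H:4]1CC#N`. The step drawn here, read from left to right, is a 1,3-dipolar cycloaddition of a nitrone to an alkene.

Go through the left-hand molecule atom by atom. A phenyl ring sits on N6. N6 carries the formal positive charge and has a double bond to the methylene carbon C7 and a single bond to O9, and O9 carries the formal negative charge. The other molecule is an alkene with a double bond between C2 and C4. C2 bears a methyl group, C4 bears a methylene arm that ends in the cyano group, and the two substituents stand cis across the double bond.

Now the right-hand side. The product is a five-membered ring with oxygen and nitrogen next to each other, and neither formal charge remains. Two bonds form: C7-C4 and O9-C2. C7-N6 drops to a single bond. C4-C2 drops to a single bond too. In the product the methyl group sits on C2, next to O9, and the arm with the cyano group sits on C4, next to C7. C2 and C4 are stereocentres there. The phenyl ring and the cyano group come through unchanged in the drawing. The path followed here is the endo one, with methyl as the reference group.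

For the energies along the path, unless something else is named, barriers are counted from the complex of the two partners and given in electronic energy, in the gas phase, at B3LYP-D3(BJ)/def2-SVP. For the bonds, bond orders are Wiberg bond orders in the IAO basis and charges are IAO charges.

The atoms to watch are C7 and C4 at one end of the new ring, O9 and C2 at the other. 26% into the stretch of the path in which the bonds change, the electronic energy at B3LYP-D3(BJ)/def2-SVP in the gas phase stands at 9.4 kcal/mol above the complex of the two partners; C7-C4 is 2.44 Å long (bond order 0.16), O9-C2 is 2.36 Å long (0.14).

Where does the transition state lie? The transition state is reached at 46% of the stretch of the path in which the bonds change.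

How high is it? The calculation gives a 12.6 kcal/mol barrier at B3LYP-D3(BJ)/def2-SVP in the gas phase, in electronic energy, above the complex of the two partners. Beside it stands a 16.4 kcal/mol barrier at ωB97M-V/def2-TZVP//B3LYP-D3(BJ)/def2-SVP in the gas phase, in electronic energy, above the complex of the two partners.

How far have the two forming bonds come at the transition state? Early or late is judged here by the bond orders: on average the two forming bonds have come 36% of their way at the transition state (early under 40%, late over 60%), which makes it early; the place on the way, in per cent of the stretch, is a second measure. The path runs in one stage.

Past the top, the atoms to read again are C7, C4, O9 and C2. 73% into the stretch of the path in which the bonds change, the electronic energy at B3LYP-D3(BJ)/def2-SVP in the gas phase stands at 1.6 kcal/mol above the complex of the two partners; C7-C4 is 1.82 Å long (bond order 0.78), O9-C2 is 1.93 Å long (0.61). At 73% of that stretch the path is not yet at its end: the energy there lies 28.6 kcal/mol above the minimum at the product end of the path. The step as a whole comes to a -27.0 kcal/mol reaction energy at B3LYP-D3(BJ)/def2-SVP in the gas phase, in electronic energy, between the minima at the two ends of the path.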